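Start with the groups at the reacting atoms in `CC(=O)[N-:5]/[N+:1](C)=[N:4]/C(F)(F)F.CC(=O)[C:6]#[CH:8]>>CC(=O)[N:5]1[N:1](C)[N:4](C(F)(F)F)[C:6](C(C)=O)=[CH:8]1`: an acetyl group on N5, a methyl group on N1, a trifluoromethyl group on N4, an acetyl group on C6 and a hydrogen on C8. As drawn, from left to right, this step is a 1,3-dipolar cycloaddition of an azimine to an alkyne.

Now take the two molecules in turn. What is the azimine `CC(=O)[N-:5]/[N+:1](C)=[N:4]/C(F)(F)F`? It is a chain of three nitrogens, N5, N1 and N4, with N1 in the middle. The formal negative charge stands on N5 and the formal positive charge on N1. N4-N1 is drawn as a double bond, N5-N1 as a single bond. And what is the alkyne `[CH:8]#[C:6]C(C)=O`? It has a triple bond between C6 and C8. C6 is bonded to the carbonyl carbon of the acetyl group, and C8 is the terminal carbon with its hydrogen.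

Which bonds must change? You can count two that form. N4-C6 forms between the nitrogen with the trifluoromethyl group and the alkyne carbon with the acetyl group. N5-C8 forms between the nitrogen with the acetyl group and the alkyne carbon with the hydrogen. N4-N1 drops to a single bond, and C6-C8 is drawn as a double bond on the right-hand side.

What is new in `CC(=O)[C:6]1=[CH:8][N:5](C(C)=O)[N:1](C)[N:4]1C(F)(F)F`? A five-membered ring of N5, N1, N4, C6 and C8, drawn with no formal charges. Each of the three ring nitrogens now has three single bonds: two in the ring and one to its acetyl, methyl or trifluoromethyl group. C6 bears the acetyl group and C8 the hydrogen, on either end of the ring's one double bond.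

Counted from the separated molecules: electronic energies, gas phase, geometries from B3LYP-D3(BJ)/def2-SVP throughout. Between B3LYP/def2-SVP and B3LYP-D3(BJ)/def2-SVP this step's barrier moves by -8.3 kcal/mol: from 10.7 kcal/mol to 2.4 kcal/mol. Eight of ten of the 255 steps of its class computed alike show a move between -10.2 kcal/mol and -7.4 kcal/mol, with a median of -8.8 kcal/mol: this step lies inside that span. A next step of this class computed alike: its barrier at B3LYP/def2-SVP plus the class's median, give or take 1.4 kcal/mol, is what to expect at B3LYP-D3(BJ)/def2-SVP: it held in eight of ten or more of these steps. For this step too the sum came within the allowance: 1.9 kcal/mol, 0.5 kcal/mol from its barrier at B3LYP-D3(BJ)/def2-SVP. On the same geometries the more reliable ωB97M-V/def2-TZVP gives this step a barrier of 9.7 kcal/mol.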